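Let us begin with what the forecaster could see, and what it could not. It had the structures, the bonds that change, the level and the medium; it had no number from the calculation. We write the step on the board: `CS[C:1]([O:7][C:9](C)(C)[CH:3]=[CH2:6])=[S:2]>>CS[C:1](=[O:7])[S:2][CH2:6][CH:3]=[C:9](C)C`.

As drawn, from left to right, this step is a concerted [3,3] rearrangement of an O-allylic thiono compound to the S-allylic thiolo compound.

Let us read the left side. C1 carries the methylthio group, a double-bonded sulfur S2, and O7. O7 is joined to C9, a carbon with two methyl groups, and C9 holds C3, which is double-bonded to the terminal carbon C6. On the right, S2-C6 forms and O7-C9 breaks. C1-O7 rises to a double bond while S2-C1 drops to a single bond; C9-C3 rises to a double bond while C3-C6 drops to a single bond. The reacting atoms C1, S2, C6, C3, C9 and O7 form a ring of six atoms, and at the transition state we are discussing they lie roughly as in the boat form of cyclohexane.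

The forecaster reasoned that the two methyl groups on C9 would stabilise partial positive character as the carbon-oxygen bond stretched. It thought the large and soft sulfur would be well suited to reaching C6 across a long distance. The forecaster argued that turning the thione into a carbon-oxygen double bond should give a strong driving force, and that the new trisubstituted alkene should add to it. The forecaster expected an early transition state because it judged the product to be much more stable. It pictured O7-C9 substantially stretched at that point, and it pictured S2 still distant from C6 with the new bond only just beginning. The forecaster judged that the boat arrangement should cost energy, and that easy cleavage at the tertiary allylic carbon should keep the barrier in check.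

Now we turn to the calculation, and we fix the convention once: barriers are counted from the reactant at its lowest located minimum; unless something else is named they are given in free energy (harmonic, 1 M), in the gas phase, at ωB97M-V/def2-TZVP//B3LYP-D3(BJ)/def2-SVP. For the step as a whole, the calculation has a -18.6 kcal/mol reaction energy in free energy (harmonic, 1 M) between the separate, relaxed molecules of the two sides at ωB97M-V/def2-TZVP//B3LYP-D3(BJ)/def2-SVP in the gas phase. For the climb itself, we get a barrier in free energy (harmonic, 1 M) above the reactant at its lowest located minimum at ωB97M-V/def2-TZVP//B3LYP-D3(BJ)/def2-SVP in the gas phase that comes to 21.8 kcal/mol. The blind forecast of 27.0 kcal/mol for the barrier in free energy (harmonic, 1 M) above the reactant at its lowest located minimum at ωB97M-V/def2-TZVP//B3LYP-D3(BJ)/def2-SVP in the gas phase lies 5.2 kcal/mol over the calculated value.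

Next we look at the geometry of the ring. Take the breaking bond: the path carries us from an O7-C9 distance of 1.47 Å at the reactant end of the path to an O7-C9 distance of 2.01 Å at the transition state. The forecast of 2.05 Å for O7-C9 is 0.04 Å longer than the calculated value and counts as a hit. The forming bond is headed for an S2-C6 distance of 1.85 Å at the product end of the path, and the structure we care about has an S2-C6 distance of 2.72 Å at the transition state. The forecast of 2.65 Å for S2-C6 is 0.07 Å shorter than the calculated value and counts as a hit.

The path has a single stage, and the transition state carries a single imaginary frequency of 282i cm-1. Before we go into the electrons, one definition: the bond orders are of Wiberg's kind, in the IAO basis and the charges are IAO charges, at B3LYP-D3(BJ)/def2-SVP. Of the stretching of the two forming and breaking bonds in the imaginary mode, O7-C9 makes up 65%. On the oxygen of the ring, we read -0.31 e on O7 at the reactant end of the path against -0.42 e on O7 at the transition state. On the terminal carbon, we read -0.29 e on C6 at the reactant end of the path against -0.19 e on C6 at the transition state.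

Let us go round the ring by bond order. The two bonds on the drawn list appear as O7-C9 with a bond order of 0.32 and S2-C6 with a bond order of 0.23. Around C1 the board shows C1-O7 with a bond order of 1.46 beside S2-C1 with a bond order of 1.37. Along the allylic carbons it shows C9-C3 with a bond order of 1.28 beside C3-C6 with a bond order of 1.63.

How far has each bond come? O7-C9 has made 63% of its change in bond order, while S2-C6 has made 23% of its change in bond order. On average the two forming and breaking bonds stand at 43% of their change in bond order, with a synchronicity of 0.53 at the transition state. On the position of the saddle point along the path, the blind forecast that the transition state would be early does not hold: this is a central transition state.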